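`COC(=O)[C:6]#[N+:9][S-:5].C[C:1]#[C:4]C`

The bonds to be made, C6-C1 and S5-C4, and the triple bonds to be given up, C6-N9 and C1-C4, all stand in this scheme: `COC(=O)[C:6]#[N+:9][S-:5].C[C:1]#[C:4]C>>COC(=O)[c:6]1[n:9][s:5][c:4](C)[c:1]1C`. The step drawn here, read from left to right, is a 1,3-dipolar cycloaddition of a nitrile sulfide to an alkyne.

The left-hand partner, `COC(=O)[C:6]#[N+:9][S-:5]`, is an open chain. The methyl ester group sits on C6, C6 is triply bonded to N9, and N9 carries S5 at the end of the chain. As drawn, N9 has a formal positive charge and S5 a formal negative charge, and the molecule as a whole is neutral. The three atoms C6, N9 and S5 all enter the ring, with C6 and S5 as the two ends of the chain. The other partner, `C[C:1]#[C:4]C`, is a plain alkyne: C1 and C4 are joined by a triple bond, and each of them bears one methyl group and nothing else. Its two ends are alike as drawn, so the scheme has one product whichever way round the partners meet. None of the five reacting atoms carries a hydrogen, and nothing leaves: every atom of the two partners is still there on the right-hand side. C6 attaches to C1, and S5 attaches to C4. What is new in `COC(=O)[c:6]1[n:9][s:5][c:4](C)[c:1]1C` is a five-membered ring, an isothiazole, closed by C6-C1 and S5-C4: the formal charges are gone, C6 bears the ester group inside the ring's carbon framework, and C4 bears its methyl group next to sulfur.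

Barriers from the separated molecules, in electronic energy, in the gas phase, on geometries optimised at B3LYP-D3(BJ)/def2-SVP. This step's barrier reads 16.8 kcal/mol at B3LYP/def2-SVP and 9.3 kcal/mol at B3LYP-D3(BJ)/def2-SVP, a move by -7.5 kcal/mol. Over 298 steps of the class, computed alike, that change has a median of -8.1 kcal/mol; its middle eight tenths run from -10.0 kcal/mol to -6.1 kcal/mol: this step lies inside that span. A next step of this class computed alike: its barrier at B3LYP/def2-SVP plus the class's median, give or take 2.0 kcal/mol, is what to expect at B3LYP-D3(BJ)/def2-SVP: it held in eight of ten or more of these steps. On this step itself 16.8 kcal/mol with the median added gives 8.7 kcal/mol, 0.6 kcal/mol from the 9.3 kcal/mol at B3LYP-D3(BJ)/def2-SVP: within that allowance.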